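`c1(ccccc1)C1(C[C@@H]([CH2:6][N:7]([CH2:2][CH3:4])[C:1](=[O:3])[C:5](=O)OC)OC1=O)c1ccccc1`

I start at C1-N7, the bond that turns. Here is the whole molecule: `c1(ccccc1)C1(C[C@@H]([CH2:6][N:7]([CH2:2][CH3:4])[C:1](=[O:3])[C:5](=O)OC)OC1=O)c1ccccc1`. The step is a rotation about the carbon-nitrogen bond of a tertiary amide. I read outward from that bond. C1 carries O3 as its carbonyl oxygen. C1 is also bonded to C5, the carbonyl carbon of a methyl ester, and the two carbonyl groups sit side by side. N7 holds an ethyl group, with C2 as its methylene carbon and C4 as its methyl carbon. N7 also holds C6, a methylene carbon leading to a lactone ring. C6 meets that ring at a stereocentre, the carbon bonded to the ring oxygen. Further round the ring, a carbon holding a pair of phenyl groups stands next to the lactone carbonyl. The neural network potential OrbMol v2 provided both geometries and energies. The drawing leaves me with questions. Which group on N7 faces O3, and does that change? Does N7 stay flat at the top, or does it fold? Does C1-N7 stretch on the way up? Does C1-O3 respond? Do the ethyl group and the ester sit still while the bond turns? What does the climb cost, and does the free energy tell a different story? Can the bond turn by another route?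

I begin with the places of the groups. C2 and C6 trade places: C2 is on the side of O3 in the starting form, C6 in the final form. Now I follow the torsions. At the top of the barrier the torsion O3-C1-N7-C2 comes to 79°; it is about 5° in the starting form and about 180° in the final form. The torsion angle O3-C1-N7-C6 reads -60° at the top of the barrier, against about 175° in the starting form and about -5° in the final form. At the top of the barrier C2 and C6 straddle the carbonyl plane and lean toward O3. I move on to the bonds at the centre. In the starting form C1-N7 is 1.35 Å, at the top of the barrier 1.42 Å, in the final form 1.35 Å. C1-O3 reads 1.20 Å at the top of the barrier, against 1.22 Å in the starting form and 1.22 Å in the final form. C1-C5 keeps the value 1.53 Å from start to end. Next I look at the nitrogen itself. The angle sum at N7 is 359° in the starting form, about 345° at the top of the barrier and 360° in the final form. Then I look at the neighbours. A turn about C2-N7 comes with the motion. The torsion C4-C2-N7-C6 passes from about -90° in the starting form to -163° at the top of the barrier and to about 100° in the final form. The group joined through C1-C5 turns as well. The potential approximates ωB97M-V with def2-TZVPD. That completes the shape, and I turn to the cost. Energies are gas-phase electronic energy, measured from the starting minimum, except where stated. I find a climb of 21.4 kcal/mol in electronic energy to the saddle point, and I add a barrier of 20.9 kcal/mol in free energy at 298 K, low modes treated after Grimme. One initial conformer lies behind the barrier. I also note 19.2 kcal/mol in electronic energy for the reverse step. The second minimum sits 2.2 kcal/mol above the first in electronic energy. The free energy of the step at 298 K comes to 1.8 kcal/mol. Only one of the two ways over the top was calculated.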